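`C[N-:5][N+:8]#[C:2]c1ccc(F)cc1.CC[C:6]#[CH:7]`

How does the group on C6 of the terminal alkyne, methoxymethyl in one reaction and ethyl in the other, bear on the barrier and the transition state of this pyrazole-forming step?

Both reactions share the molecule `C[N-:5][N+:8]#[C:2]c1ccc(F)cc1`, in which N5 carries a methyl group, N8 stands in the middle of the chain, and C2 carries the fluorophenyl ring. Both also share the terminal carbon C7 with its hydrogen. The ethyl reaction is drawn as `C[N-:5][N+:8]#[C:2]c1ccc(F)cc1.CC[C:6]#[CH:7]>>CC[c:6]1[c:2](-c2ccc(F)cc2)[n:8][n:5](C)[cH:7]1`. The methoxymethyl reaction takes `[CH:7]#[C:6]COC` in place of `[CH:7]#[C:6]CC` and ends in `COC[c:6]1[cH:7][n:5](C)[n:8][c:2]1-c1ccc(F)cc1`. In each reaction C2-C6 forms and N5-C7 forms, and a five-membered ring closes through C6, C2, N8, N5 and C7.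

The group that varies sits on C6, an atom that gains a bond. In both members a methylene carbon is attached to C6. Beyond that carbon, the ethyl group ends in a methyl group, and the methoxymethyl group continues to an oxygen that carries a methyl group. The change therefore begins one atom away from C6 and reaches out from there.

Three questions are open. How high is the barrier with each group? Does C2-C6, the bond at the carbon bearing the group, stand differently from N5-C7 at the transition state? What charge does C6 carry, and where does each reaction end?

Here the level is ωB97M-V/def2-TZVP//B3LYP-D3(BJ)/def2-SVP in the gas phase, energies are told in electronic energy and a barrier is measured from the separated molecules, save where something else is named. For this pair, going from the methoxymethyl member to the ethyl member raises the barrier in electronic energy above the separated molecules at ωB97M-V/def2-TZVP//B3LYP-D3(BJ)/def2-SVP in the gas phase by 2.2 kcal/mol, from 6.1 kcal/mol to 8.3 kcal/mol.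

Now the two forming bonds. Charges are IAO charges and bond orders are Wiberg bond orders in the IAO basis, at B3LYP-D3(BJ)/def2-SVP. Starting from the bond at the carbon bearing the group, the calculation finds that C2-C6 and N5-C7 are about equally far along at the transition state of the ethyl member, and that N5-C7 and C2-C6 are about equally far along at the transition state of the methoxymethyl member. Along the path, the transition state is early in both members.

For the other measures of the saddle point, the two members are about the same in the mean share of their change in bond order that the two forming bonds have made, the charge on C2, the charge on N5, the charge on C7 and the synchronicity, all at the transition state.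

The atom bearing the group is the next one to look at. The optimised structures have C6 with a charge of -0.08 e at the transition state of the methoxymethyl member, and C6 with a charge of -0.06 e at the transition state of the ethyl member.

Where does the step end? The reaction energy in electronic energy between the separate, relaxed molecules of the two sides at ωB97M-V/def2-TZVP//B3LYP-D3(BJ)/def2-SVP in the gas phase for the ethyl member, -111.4 kcal/mol, is higher than that for the methoxymethyl member, -115.8 kcal/mol.

The closing entry is a second reading of the two barriers: the barrier in electronic energy above the separated molecules at B3LYP-D3(BJ)/def2-SVP in the gas phase for the methoxymethyl member, 2.7 kcal/mol, is lower than that for the ethyl member, 4.9 kcal/mol.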